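Shown `C[N+:2](=[CH2:5])[CH2-:4].C[C:6]#[C:9]c1cc(F)cc(F)c1>>C[N:2]1[CH2:5][C:6](C)=[C:9](c2cc(F)cc(F)c2)[CH2:4]1`, the forecaster thought of a very reactive dipole with no stabilizing group on either carbon end. As drawn, from left to right, this step is a 1,3-dipolar cycloaddition of an azomethine ylide to an alkyne. Partner A is `[CH2:5]=[N+:2]([CH2-:4])C`, which bears N2, C4 and C5, and partner B is `C[C:6]#[C:9]c1cc(F)cc(F)c1`, which bears C6 and C9.

In partner A, N2 carries a methyl group and is bonded to both C4 and C5, the two carbon ends. In partner B, C6 carries a methyl group and C9 carries a difluorophenyl ring. The new bonds are C5-C6 and C4-C9, and they close a five-membered ring that also holds N2. C5-N2 drops to a single bond in the product, N2-C4 stays single as drawn, and C6-C9, drawn triple in partner B, stands as the ring's double bond.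

The forecaster assumed that C4 and C5 would be equivalent until partner B drew near. It reasoned that the two fluorines would make C9 the carbon better able to accept negative charge. The nucleophilic push of partner A should then go mainly into the bond to C6, while charge should gather at C9 and spread into the ring. The forecaster expected C5-C6 to be the shorter forming bond and C4-C9 the longer one. The forecaster concluded that a nonstabilized dipole meeting an activated alkyne should face a low barrier above the complex of the partners. It expected an early transition state as well, with both forming bonds still long.

Now to the computed path and its geometry. Along it, the path runs in one stage. Its saddle point has a single imaginary frequency of 228i cm-1. How far apart do the reacting carbons stand there? The optimised structure has a C5-C6 distance of 2.44 Å at the transition state. The forecast of 2.25 Å for C5-C6 is 0.19 Å shorter than the calculated value. At the other new bond, the calculation locates a C4-C9 distance of 2.64 Å. The forecast of 2.45 Å for C4-C9 is 0.19 Å shorter than the calculated value. The path closes with a C5-C6 distance of 1.51 Å at the product end of the path and a C4-C9 distance of 1.51 Å. In the motion that crosses the saddle point, of the stretching of the two forming bonds in the imaginary mode, C5-C6 makes up 70%, and of the stretching of the two forming bonds in the imaginary mode, C4-C9 makes up 30%.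

How far have the bonds come at the saddle point? For that question, the bond orders are of Wiberg's kind, in the IAO basis and the charges are IAO charges, at B3LYP-D3(BJ)/def2-SVP. The two forming bonds show a C5-C6 bond order of 0.22 at the transition state and a C4-C9 bond order of 0.14. The bonds already present in the partners stand at a C5-N2 bond order of 1.32, an N2-C4 bond order of 1.40 and a C6-C9 bond order of 2.53. Counted as progress, C5-C6 stands at 20% of its change in bond order, and C4-C9 stands at 13% of its change in bond order. The saddle point also has a synchronicity of 0.79 at the transition state. The two forming bonds have made 17% of their change in bond order on average at the transition state. The blind forecast that the transition state would be early holds: the transition state is early.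

How do the orbitals and the charge between the partners look? For the orbitals of the two partners, the gap from the HOMO of partner B to the LUMO of partner A at B3LYP-D3(BJ)/def2-SVP, 6.6 eV, is larger than the gap from the HOMO of partner A to the LUMO of partner B at B3LYP-D3(BJ)/def2-SVP, 2.9 eV. Across the pair, partner A has given up 0.18 e of charge at the transition state, and partner B has taken up 0.18 e of charge at the transition state.

What remains is the energy of the step. Unless the sentence names something else, read every energy as enthalpy at ωB97M-V/def2-TZVP on geometries from B3LYP-D3(BJ)/def2-SVP in the gas phase and every barrier as measured from the complex of the two partners. The step as a whole comes to a reaction energy of -79.0 kcal/mol between the minima at the two ends of the path, in enthalpy at ωB97M-V/def2-TZVP//B3LYP-D3(BJ)/def2-SVP in the gas phase. At B3LYP-D3(BJ)/def2-SVP, in electronic energy, the SMD (solvation model based on density) continuum model of acetonitrile in place of the gas phase moves the barrier, counted from the complex of the two partners, by 0.3 kcal/mol: the two values count as about the same. At B3LYP-D3(BJ)/def2-SVP, in electronic energy, the SMD (solvation model based on density) continuum model of toluene in place of the gas phase moves the barrier, counted from the complex of the two partners, by 0.0 kcal/mol: the two values count as about the same. The height of the barrier comes next. Level after level on the same structures (the saddle point and the minima on both sides, from B3LYP-D3(BJ)/def2-SVP), the barrier in enthalpy above the complex of the two partners in the gas phase reads 2.7 kcal/mol at B3LYP-D3(BJ)/def2-SVP, 3.3 kcal/mol at B3LYP/6-31G(d), 1.4 kcal/mol at PBE0-D3(BJ)/def2-SVP, 4.3 kcal/mol at ωB97X-D/def2-SVP and 4.2 kcal/mol at ωB97M-V/def2-TZVP. The blind forecast of 7.0 kcal/mol for the barrier in enthalpy above the complex of the two partners at ωB97M-V/def2-TZVP//B3LYP-D3(BJ)/def2-SVP in the gas phase lies 2.8 kcal/mol over the calculated value.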